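How far does the barrier of this step differ between two kinds of calculation, and what do I allow for on a next step like it?

In `C[CH2:8][CH2:4][O:9]C(N)=O>>NC(=O)[O+:9]=[CH-:4].C[CH3:8]`, C8-H4 forms. C4-H4 breaks, and C8-C4 breaks. Its class: steps of two public data sets, computed anew, in which bonds between the same elements form, break and change their order in the same pattern.

Let us read the step from its structures. The reactant is propyl carbamate, `C[CH2:8][CH2:4][O:9]C(N)=O`. Its three-carbon chain runs from a methyl group through C8 to C4, and C4 carries O9, the ester oxygen of the carbamate group. Beyond O9 stands the carbonyl carbon, which bears a doubly bonded oxygen and an amino group, and no bond among these atoms changes in this step. C8 is a methylene carbon between the methyl group and C4. C4 is a methylene carbon too, and carries H4 and one further hydrogen. No atom of the reactant has a formal charge.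

The two bonds that break both start at C4, so the bond that forms joins the two atoms that C4 loses. One molecule goes in and two come out. At the saddle point three of the four named atoms, C4, C8 and H4, form a ring, and C4-O9, a bond that changes, lies outside it. The new bond to H4 makes C8 part of ethane, `CC`. The other product, `[CH-:4]=[O+:9]C(N)=O`, holds the whole carbamate group. New in it is C4-O9, which rises to a double bond, with a formal positive charge on O9 and a formal negative charge on C4, which now bears one hydrogen.

Barriers from the minimum at the reactant end of the path, in electronic energy, in the gas phase, on geometries optimised at B3LYP-D3(BJ)/def2-SVP. This step's barrier is 90.3 kcal/mol at B3LYP/def2-SVP and 90.5 kcal/mol at B3LYP-D3(BJ)/def2-SVP: it moves by +0.2 kcal/mol. Among the 223 steps of its class computed alike the median move is -0.3 kcal/mol; between -0.6 kcal/mol and +0.2 kcal/mol lie eight of ten: this step lies at the upper edge of that span. The class's median move, -0.3 kcal/mol, is small: what counts on a next step of this class computed alike is the allowance: the barrier at B3LYP/def2-SVP with the median added came within 0.5 kcal/mol of the barrier at B3LYP-D3(BJ)/def2-SVP in eight of ten or more of these steps. On this step itself 90.3 kcal/mol with the median added gives 90.0 kcal/mol, 0.5 kcal/mol from the 90.5 kcal/mol at B3LYP-D3(BJ)/def2-SVP: within that allowance; without the median added the miss is 0.2 kcal/mol; this step is one of the 223 steps counted.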